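`CC(C)/[CH:5]=[S+:6]/[O-:1].Clc1cccc([CH:2]=[CH2:7])c1>>CC(C)[C@H:5]1[S:6][O:1][C@@H:2](c2cccc(Cl)c2)[CH2:7]1`

`CC(C)/[CH:5]=[S+:6]/[O-:1].C1CC([CH:2]=[CH2:7])C1>>CC(C)[C@@H:5]1[S:6][O:1][C@H:2](C2CCC2)[CH2:7]1`

As drawn, from left to right, either reaction is a 1,3-dipolar cycloaddition of a sulfine (a thiocarbonyl oxide) to an alkene.

What stays the same in both reactions is the sulfine: an isopropyl group on C5, C5 doubly bonded to a positively charged S6, and S6 bonded to a negatively charged O1. The alkene adds across the two ends of this three-atom chain, C5 and O1. The alkene is also built the same way in both: a terminal methylene carbon, C7, doubly bonded to C2, and C2 carrying one hydrogen and one substituent. Two bonds form, C5-C7 and O1-C2: the methylene end goes to the sulfine carbon, and the substituted alkene carbon goes to oxygen. The drawing marks no bond as breaking outright. C5-S6 drops to a single bond, and C7-C2 drops to a single bond. The formal charges on S6 and O1 are gone in the products.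

The one group that changes is the substituent on C2, an atom that gains a bond. In the 3-chlorophenyl member it is a benzene ring joined directly to C2, with chlorine at the meta position. In the cyclobutyl member it is a saturated four-membered carbon ring, joined to C2 through one of its ring carbons. Each product is a saturated five-membered ring, running C5, S6, O1, C2, C7 and back to C5, with the isopropyl group on C5 and the changed group on C2.

Gaps of 1.0 kcal/mol or less are left uncalled; both members' barriers are counted from the separated molecules; both kinds of energy rest on the geometries computed at B3LYP-D3(BJ)/def2-SVP, and the harmonic frequencies are computed there too; the level and the medium stay the same throughout: B3LYP-D3(BJ)/def2-SVP, in the gas phase; the free energies are for 298.15 K, each molecule taken as an ideal gas at 1 atm; the free energy, unlike the electronic energy, counts that two separate molecules give up free motion to reach one saddle point.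

In electronic energy the barrier is 3.5 kcal/mol for the 3-chlorophenyl member and 6.7 kcal/mol for the cyclobutyl member; the 3-chlorophenyl member's is the lower by 3.2 kcal/mol.

In free energy the calculation gives 18.6 kcal/mol for the 3-chlorophenyl member and 21.1 kcal/mol for the cyclobutyl member; the gap is 2.5 kcal/mol, and the lower barrier is the 3-chlorophenyl member's.

Between electronic energy and free energy the two barriers move by +15.1 kcal/mol (the 3-chlorophenyl member) and +14.4 kcal/mol (the cyclobutyl member); the gap between the two, counted as the cyclobutyl member's barrier less the 3-chlorophenyl member's, changes from +3.2 kcal/mol to +2.5 kcal/mol, by 0.7 kcal/mol.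

Among 436 counted pairs that 356 reactions of the class form, the median size of a barrier's move is 14.8 kcal/mol, that of a gap's move 0.4 kcal/mol; 0.8 kcal/mol or less holds for eight of ten gaps; where the gap is called in electronic energy, in 297 pairs, the order holds in free energy in 245, turns in none and is too close to call in 52; this pair is one of those counted.

Should a further pair of this class come up, take the gap in electronic energy as the estimate of the gap in free energy, usually to within 0.8 kcal/mol; against a gap's 0.4 kcal/mol, a barrier's own median move is 14.8 kcal/mol: twice as much or more; how true the harmonic treatment is lies outside these numbers.

With 0.7 kcal/mol, the move of this pair's gap lies within the 0.8 kcal/mol that eight of ten keep; the pair's order holds: the 3-chlorophenyl member has the lower barrier in electronic energy and in free energy.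

How often such an estimate holds was counted on some computed cases of the class; for further cases it may hold less often.

A basis as small as def2-SVP describes oxidised sulfur poorly. Outside that comparison, on the same geometries, the more reliable ωB97M-V/def2-TZVP gives electronic barriers of 15.3 kcal/mol for the 3-chlorophenyl member and 17.7 kcal/mol for the cyclobutyl member.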